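`COC(=O)C[C:2]#[N+:3][S-:7].C[CH:8]=[CH2:5]`

What does replacing the methyl group on C8 of the alkene by a 3-furyl group do to the barrier of the ring closure with `COC(=O)CC#[N+][S-]`, and what at the transition state goes with that barrier?

The methyl member runs as `COC(=O)C[C:2]#[N+:3][S-:7].C[CH:8]=[CH2:5]>>COC(=O)C[C:2]1=[N:3][S:7][C@H:8](C)[CH2:5]1`. The 3-furyl member carries `[CH2:5]=[CH:8]c1ccoc1` in place of `[CH2:5]=[CH:8]C`, and the two reactions differ in that group and in nothing else. The terminal atoms of the C2-N3-S7 unit add across the alkene: C2-C5 forms and S7-C8 forms, while C5-C8 drops to a single bond and C2-N3 drops from a triple to a double bond. The product `COC(=O)C[C:2]1=[N:3][S:7][C@H:8](C)[CH2:5]1` holds a five-membered ring. The varied group sits directly on C8, an atom that gains a bond in this step, and C5 stands next to it.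

How high is the barrier in each member? Does the change reach S7-C8 alone, or C2-C5 as well? How far has each new bond come at the transition state, and where does the step end?

For the energies, the level is ωB97M-V/def2-TZVP//B3LYP-D3(BJ)/def2-SVP in the gas phase and the energies are given in electronic energy, unless something else is named; a barrier is counted from the separated molecules. Going from the methyl member to the 3-furyl member lowers the barrier in electronic energy above the separated molecules at ωB97M-V/def2-TZVP//B3LYP-D3(BJ)/def2-SVP in the gas phase by 1.5 kcal/mol, from 9.2 kcal/mol to 7.7 kcal/mol. Beside this stands a second pair of barriers: the barrier in electronic energy above the separated molecules at B3LYP-D3(BJ)/def2-SVP in the gas phase for the 3-furyl member, 0.5 kcal/mol, is lower than that for the methyl member, 4.7 kcal/mol.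

Now the transition states. S7-C8 is the bond on the carbon that carries the group, and it comes next. In the optimised structures, S7-C8 at the transition state of the 3-furyl member, 3.03 Å, is longer than that bond at the transition state of the methyl member, 2.86 Å. Then C2-C5, the bond at the neighbouring alkene carbon: here C2-C5 at the transition state of the methyl member, 2.22 Å, is longer than that bond at the transition state of the 3-furyl member, 2.17 Å.

How far has each bond come in its change? The bond orders are of Wiberg's kind, in the IAO basis, at B3LYP-D3(BJ)/def2-SVP. The two members are about the same in the share of its change in bond order that C2-C5 has made and the share of its change in bond order that S7-C8 has made, all at the transition state. As for the place of the saddle point on the path, the transition state is early in both members. For the finished ring, the reaction energy in electronic energy between the separate, relaxed molecules of the two sides at ωB97M-V/def2-TZVP//B3LYP-D3(BJ)/def2-SVP in the gas phase for the 3-furyl member, -53.8 kcal/mol, is higher than that for the methyl member, -55.9 kcal/mol.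

And the barrier beside the S7-C8 distance at the transition state?

In this pair the lower barrier in electronic energy above the separated molecules at ωB97M-V/def2-TZVP//B3LYP-D3(BJ)/def2-SVP in the gas phase goes with the longer S7-C8 distance at the transition state.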